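`C1CC1[N+:9](=[CH2:4])[O-:8].C1[CH:1]=[CH:3]1`

A cyclopropyl group sits on N9 of the nitrone `C1CC1[N+:9](=[CH2:4])[O-:8]`, where N9 carries the formal positive charge, O8 the formal negative charge, and C4 is a methylene end with two hydrogens. In the alkene `C1[CH:1]=[CH:3]1`, C1 and C3 each carry one hydrogen, and a methylene group bonded to both makes up a three-membered ring with them; the double bond of the alkene is C1-C3. The product side is the one molecule `C1CC1[N:9]1[CH2:4][C@H:1]2C[C@H:3]2[O:8]1`. The step drawn here, read from left to right, is a 1,3-dipolar cycloaddition of a nitrone to an alkene. New on the product side are C4-C1, which joins the methylene end of the nitrone to the alkene, and O8-C3, which joins the oxygen to the other alkene carbon. The double bonds C4-N9 and C1-C3 each drop to a single bond, and the formal charges on N9 and O8 are gone. The new ring has five atoms, N9, C4, C1, C3 and O8, and shares the bond C1-C3 with the three-membered ring. The product as drawn has a defined configuration at C1 and C3. All energies are electronic energies in the gas phase; reaction energies are differences between the separate, relaxed molecules of the two sides; only the level of the energy changes: the geometries are those of B3LYP-D3(BJ)/def2-SVP. The reaction energy of this step is -51.1 kcal/mol at B3LYP/def2-SVP, -55.8 kcal/mol at B3LYP-D3(BJ)/def2-SVP: the reaction energy shifts by -4.7 kcal/mol. Within the class, over 482 counted steps, the median shift is -7.4 kcal/mol, with eight of ten between -9.0 kcal/mol and -6.1 kcal/mol; among those counted, this step lies over that span. As to a further step of the class, the reaction energy at B3LYP-D3(BJ)/def2-SVP is estimated as the one at B3LYP/def2-SVP less 7.4 kcal/mol, with a margin of 1.6 kcal/mol, as far as that span reaches from the median; what the margin covers is the shift's spread among the counted steps, not the error of either level. On this step: -51.1 kcal/mol less 7.4 kcal/mol gives -58.5 kcal/mol, where B3LYP-D3(BJ)/def2-SVP gives -55.8 kcal/mol; 2.7 kcal/mol apart, outside the margin.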